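`C[C:2](=O)[O:9]/[C:5](C)=[CH:7]\[C:6](C)=[N:8]\C(F)(F)F>>C[C:2](=O)[N:8](C(F)(F)F)/[C:6](C)=[CH:7]\[C:5](C)=[O:9]`

`CC/[N:8]=[C:6](C)/[CH:7]=[C:5](/C)[O:9][C:2](C)=O>>CC[N:8](/[C:6](C)=[CH:7]\[C:5](C)=[O:9])[C:2](C)=O`

Taken from left to right as drawn, the one reaction is a 1,5-shift of an acyl group from oxygen to nitrogen and so is the other.

Both the trifluoromethyl member and the ethyl member are built on one chain of five atoms, O9, C5, C7, C6 and N8, with an acetyl group whose carbonyl carbon is C2. On the left-hand side of each reaction stands an enol acetate that ends in an imine: the acetyl group is bonded through C2 to O9, and N8 is the imine nitrogen. On the right-hand side stands a ketone at C5, with O9 as its carbonyl oxygen, and N8 is an amide nitrogen that carries the acetyl group. The right-hand side has the new bond N8-C2, and O9-C2 is gone. C5-O9 rises to a double bond, and so does C6-C7; N8-C6 drops to a single bond, and so does C7-C5. The one group that is changed from member to member is the substituent on N8: a trifluoromethyl group in the trifluoromethyl member, an ethyl group in the ethyl member. N8 is an atom whose bonds change, and the group sits on it on the left-hand side as on the right-hand side, bonded through its own carbon atom.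

Lower means more negative or less positive, and a lower member is named only where the two differ by more than 1.0 kcal/mol; right-hand side less left-hand side, taken between the reactant and the product, each at its lowest located minimum: that is either member's reaction energy; the four numbers rest on the structures optimised at B3LYP-D3(BJ)/def2-SVP; what is compared throughout is the electronic reaction energy in the gas phase. At B3LYP/def2-SVP, -1.4 kcal/mol is computed as the reaction energy of the trifluoromethyl member, -9.5 kcal/mol as that of the ethyl member, so that the ethyl member lies 8.1 kcal/mol lower. At B3LYP-D3(BJ)/def2-SVP the trifluoromethyl member shows a reaction energy of -2.8 kcal/mol, the ethyl member one of -11.5 kcal/mol: a difference of 8.7 kcal/mol, and the ethyl member lies lower. The difference, the ethyl member's reaction energy less the trifluoromethyl member's, is what a formal exchange would cost or give: the ethyl member's reaction forwards together with the trifluoromethyl member's backwards. Between B3LYP/def2-SVP and B3LYP-D3(BJ)/def2-SVP the shifts in reaction energy are -1.4 kcal/mol for the trifluoromethyl member, -2.0 kcal/mol for the ethyl member; the difference reads -8.1 kcal/mol at B3LYP/def2-SVP and -8.7 kcal/mol at B3LYP-D3(BJ)/def2-SVP and so changes by 0.6 kcal/mol. In this class, where 170 pairs of 149 reactions are counted, 0.6 kcal/mol is the median size of a difference's change, 2.9 kcal/mol that of a reaction energy's shift; in eight pairs out of ten the change is 2.2 kcal/mol or less; 112 pairs can be ranked at B3LYP/def2-SVP, and at B3LYP-D3(BJ)/def2-SVP the ranking is unchanged in 101, reversed in none and lost, as too close, in 11; that count includes this pair. For one more pair from the class, take the difference at B3LYP-D3(BJ)/def2-SVP to be its value at B3LYP/def2-SVP: within 2.2 kcal/mol of that value eight times out of ten; in 101 of the 112 ranked pairs the lower member stays the same; single reaction energies are shifted at least twice as much, 2.9 kcal/mol against 0.6 kcal/mol in the median; what is measured is the change of level, not the error of either level. For this pair the rule is off by 0.6 kcal/mol, a miss within the 2.2 kcal/mol that covers eight pairs in ten; at B3LYP/def2-SVP as at B3LYP-D3(BJ)/def2-SVP, the lower reaction energy belongs to the ethyl member.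

How often such an estimate holds was counted on some computed cases of the class; for further cases it may hold less often.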